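What happens to the barrier and the transition state of `C[CH:8]=[N+:5]=[N-:4].c1cc(C[C:2]#[CH:7])co1>>C[C@@H:8]1[N:5]=[N:4][C:2](Cc2ccoc2)=[CH:7]1` when the methyl group on C8 is exchanged for an acetyl group, as in `CC(=O)C=[N+]=[N-]`?

In the drawing, C8 carries the varied group and one hydrogen, and it stands at the end of the chain C8, N5, N4. On the alkyne, C7 carries a hydrogen and C2 carries the methylene link to the furan ring. C8-C7 and N4-C2 form, so a ring of five atoms closes, while C8-N5 drops to a single bond and C7-C2 drops to a double bond. The varied group therefore sits directly on an atom that gains a bond.

From the structures one would expect the alkyne, with no strong acceptor on it, to take electrons from the filled orbital of the diazo partner. The forecaster reasoned that whatever lifted that orbital would lower the barrier. It thought that the methyl group would leave C8 nucleophilic. The acetyl group was expected to draw the negative character of C8 into its carbonyl and to pull that orbital down. Part of that conjugation should also be sacrificed at the transition state. The forecaster expected the methyl member to have the lower barrier, and it guessed a figure for the gap.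

The level is ωB97M-V/def2-TZVP//B3LYP-D3(BJ)/def2-SVP in the gas phase, the energies are given in electronic energy and a barrier is counted from the separated molecules, unless something else is named. The blind forecast that the methyl member would have the lower barrier holds: the barrier in electronic energy above the separated molecules at ωB97M-V/def2-TZVP//B3LYP-D3(BJ)/def2-SVP in the gas phase for the methyl member, 14.1 kcal/mol, is lower than that for the acetyl member, 17.0 kcal/mol. As to the size of the gap, the blind forecast of 5.0 kcal/mol for the gap by which the methyl member would lie below the other, both barriers taken in electronic energy above the separated molecules at ωB97M-V/def2-TZVP//B3LYP-D3(BJ)/def2-SVP in the gas phase, came out 2.1 kcal/mol too large. Counted between the two members, the barrier in electronic energy above the separated molecules at ωB97M-V/def2-TZVP//B3LYP-D3(BJ)/def2-SVP in the gas phase of the methyl member lies 2.9 kcal/mol below that of the acetyl member. For comparison, the barrier in electronic energy above the separated molecules at B3LYP-D3(BJ)/def2-SVP in the gas phase for the methyl member, 10.9 kcal/mol, is lower than that for the acetyl member, 13.3 kcal/mol.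

In both members the reacting atoms form a ring of five atoms at the transition state, and the acetyl member's transition state is s-trans. Take C8-C7 now, the new bond on the atom that carries the group. In the calculation, C8-C7 at the transition state of the acetyl member, 2.20 Å, is shorter than that bond at the transition state of the methyl member, 2.25 Å. N4-C2 is the new bond at the other end of the dipole, and there N4-C2 at the transition state of the acetyl member, 2.26 Å, is shorter than that bond at the transition state of the methyl member, 2.38 Å.

The bond orders are of Wiberg's kind, in the IAO basis, at B3LYP-D3(BJ)/def2-SVP. For the progress of the forming bonds, the mean share of their change in bond order that the two forming bonds have made at the transition state of the acetyl member, 28%, and that at the transition state of the methyl member, 25%, are about the same. The transition state is early in both members. The evenness of the two bonds comes next: the synchronicity at the transition state of the methyl member, 0.83, is smaller than that at the transition state of the acetyl member, 0.90. The step ends in the closed ring, and there the reaction energy in electronic energy between the separate, relaxed molecules of the two sides at ωB97M-V/def2-TZVP//B3LYP-D3(BJ)/def2-SVP in the gas phase for the methyl member, -60.9 kcal/mol, is lower than that for the acetyl member, -51.3 kcal/mol.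

Does the barrier go along with the N4-C2 distance at the transition state in this pair?

In this pair the lower barrier in electronic energy above the separated molecules at ωB97M-V/def2-TZVP//B3LYP-D3(BJ)/def2-SVP in the gas phase goes with the longer N4-C2 distance at the transition state.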